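In `C[C:9](=[CH2:7])[N-:5][N+:8]#[C:6]c1ccc(C#N)cc1>>C[C:9]1=[N:5][N:8]=[C:6](c2ccc(C#N)cc2)[CH2:7]1`, a para-cyanophenyl group sits on C6 and a methyl group on C9, and C7 is a terminal methylene carbon. As drawn, from left to right, this step is a 1,5-electrocyclisation of an N-vinyl nitrile imine. The reactant is an open-chain molecule whose reacting backbone holds five atoms. At one end of that backbone C7 is doubly bonded to C9; at the other end C6 is triply bonded to N8. Formal charges mark the middle of the chain: N5 is negative and N8 is positive. The cyano group stands at the position of the benzene ring opposite the attachment to C6, outside the reacting backbone. The product is a neutral five-membered ring, with no formal charge on any atom, and the two structures are isomers, one molecule on each side. Its new bond is C6-C7, which closes the ring between the two ends of the chain. This bond joins the carbon bearing the aryl group to the carbon bearing two hydrogens, and the methyl group stands on C9, next to C7 and outside the new bond. As drawn, no bond breaks. C9-C7 drops to a single bond, C6-N8 drops to a double bond, and N5-C9 rises to a double bond. In the product, C7 is a ring methylene flanked by the two carbon-nitrogen double bonds. The class is one in which one molecule becomes another; both reaction energies are taken between the reactant and the product, each at its lowest located minimum, the reactant side's energy being taken off the product side's; the geometries, the harmonic frequencies and the energies all come from one level, B3LYP-D3(BJ)/def2-SVP in the gas phase. For this step the calculation gives a reaction energy of -40.5 kcal/mol in electronic energy and of -39.0 kcal/mol with zero-point energy: its correction is +1.5 kcal/mol. Every vibration keeps some energy even at absolute zero, its zero-point energy; the number of molecules stays the same, so no free motion is traded for vibration: the correction comes from vibrations that have grown stiffer or softer. Leaving the class aside and counting all 14,077 computed steps in which one molecule becomes another, none larger than 26 non-hydrogen atoms, the median correction is 0.0 kcal/mol, four in five from -0.9 kcal/mol to +1.8 kcal/mol; for any such step of a class not counted here the electronic reaction energy stands as the estimate; margin 1.8 kcal/mol. Within the class, over 133 counted steps, the correction has its median at +1.5 kcal/mol; +1.2 kcal/mol to +1.7 kcal/mol holds four of five; this step's own correction lies inside that range. With the class known, add 1.5 kcal/mol to a further step's electronic reaction energy to get the one with zero-point energy, with a margin of 0.3 kcal/mol (how far that range reaches from its median); the two margins come from how far the corrections scatter; the error of the level itself is in neither. Worked on this step, the rule by the count of molecules keeps -40.5 kcal/mol; computed: -39.0 kcal/mol; 1.5 kcal/mol apart, inside the count's margin of 1.8 kcal/mol. The class's rule on this step: -40.5 kcal/mol plus 1.5 kcal/mol gives -39.0 kcal/mol, which is the computed value to the tenth; here the class's rule comes nearer. With the geometries unchanged, a better level, ωB97M-V/def2-TZVP, gives this step an electronic reaction energy of -52.6 kcal/mol.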